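The same two molecules start every path: the diene `C/[CH:7]=[CH:1]/[CH:3]=[CH2:8]`, which carries a methyl group on C7 and ends in a methylene carbon, C8, and the dienophile `COC[CH:9]=[S:6]`, which carries a methoxymethyl group on C9 and a double bond from C9 to S6. What differs is how the two ends of the dienophile meet the two ends of the diene, and whether the transition state is endo or exo. With sulfur at the more-substituted end, S6 joins C7 and C9 joins C8, as drawn in `C/[CH:7]=[CH:1]/[CH:3]=[CH2:8].COC[CH:9]=[S:6]>>COC[C@@H:9]1[CH2:8][CH:3]=[CH:1][C@H:7](C)[S:6]1`. The new bonds of that orientation are C8-C9 and C7-S6. With sulfur at the less-substituted end, S6 joins C8 and C9 joins C7, and the new bonds are C7-C9 and C8-S6. Each orientation comes in an endo and an exo form, with the methoxymethyl group as the reference. The endo sulfur at more-substituted end path leads to `COC[C@@H:9]1[CH2:8][CH:3]=[CH:1][C@H:7](C)[S:6]1`, the exo sulfur at less-substituted end path to `COC[C@H:9]1[S:6][CH2:8][CH:3]=[CH:1][C@@H:7]1C`, the endo sulfur at less-substituted end path to `COC[C@@H:9]1[S:6][CH2:8][CH:3]=[CH:1][C@@H:7]1C`, and the exo sulfur at more-substituted end path to `COC[C@@H:9]1[CH2:8][CH:3]=[CH:1][C@@H:7](C)[S:6]1`. Each product holds a six-membered ring of one sulfur and five carbons, with one carbon-carbon double bond. On every path, C1-C3 rises to a double bond, and C9-S6, C7-C1 and C3-C8 each drops to a single bond.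

Three questions stand open at this fork. How far have the two new bonds come at each transition state? What barrier does each path have? Which path is favoured in the calculation, and by what gap?

Progress of a bond is read here from its order: bond orders are Wiberg bond orders in the IAO basis, at B3LYP-D3(BJ)/def2-SVP. At each transition state the reacting atoms form a ring of six atoms, and the geometry of that ring comes ahead of any energy. One optimised structure has 2.25 Å for C8-C9 and 2.67 Å for C7-S6 at the transition state of the endo sulfur at more-substituted end path. Bond by bond, C8-C9 has covered 31% of the way to its product bond order, and C7-S6 has covered 22% of the way to its product bond order. Turning to the opposite orientation in its exo form, the geometry shows 2.37 Å for C7-C9 and 2.39 Å for C8-S6 at the transition state of the exo sulfur at less-substituted end path. There, C7-C9 has covered 32% of the way to its product bond order, and C8-S6 has covered 40% of the way to its product bond order. The endo form of that same orientation has 2.28 Å for C7-C9 and 2.55 Å for C8-S6 at the transition state of the endo sulfur at less-substituted end path. In this structure, C7-C9 has covered 32% of the way to its product bond order, and C8-S6 has covered 30% of the way to its product bond order. Back at the orientation with S6 on C7, the exo form has 2.29 Å for C8-C9 and 2.59 Å for C7-S6 at the transition state of the exo sulfur at more-substituted end path. For this structure, C8-C9 has covered 31% of the way to its product bond order, and C7-S6 has covered 25% of the way to its product bond order.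

With the four geometries in hand, the energies can be set side by side: unless something else is named, barriers are counted from the separated molecules and given in electronic energy, in the gas phase, at ωB97M-V/def2-TZVP//B3LYP-D3(BJ)/def2-SVP. In rising order of the barrier in electronic energy above the separated molecules at ωB97M-V/def2-TZVP//B3LYP-D3(BJ)/def2-SVP in the gas phase: the endo sulfur at more-substituted end path, 6.0 kcal/mol; the endo sulfur at less-substituted end path, 8.4 kcal/mol, and the exo sulfur at more-substituted end path, 8.6 kcal/mol, about the same; the exo sulfur at less-substituted end path, 10.7 kcal/mol. The series spans a range of 4.7 kcal/mol between the lowest and the highest value of the barrier in electronic energy above the separated molecules at ωB97M-V/def2-TZVP//B3LYP-D3(BJ)/def2-SVP in the gas phase in the series. The endo sulfur at more-substituted end path is favoured over the endo sulfur at less-substituted end path, of the paths computed, and the barrier in electronic energy above the separated molecules at ωB97M-V/def2-TZVP//B3LYP-D3(BJ)/def2-SVP in the gas phase of the endo sulfur at more-substituted end path lies 2.4 kcal/mol below that of the endo sulfur at less-substituted end path. The exo paths come in turn: the barrier in electronic energy above the separated molecules at ωB97M-V/def2-TZVP//B3LYP-D3(BJ)/def2-SVP in the gas phase of the endo sulfur at more-substituted end path lies 2.6 kcal/mol below that of the exo sulfur at more-substituted end path. For the remaining orientation, the barrier in electronic energy above the separated molecules at ωB97M-V/def2-TZVP//B3LYP-D3(BJ)/def2-SVP in the gas phase of the endo sulfur at more-substituted end path lies 4.7 kcal/mol below that of the exo sulfur at less-substituted end path.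

What do the transition states share? The transition state is early in all four paths. On the two new bonds of one path the calculation is specific: C7-C9 and C8-S6 are about equally far along at the transition state of the endo sulfur at less-substituted end path. The products complete the comparison. In rising order of the reaction energy in electronic energy between the separate, relaxed molecules of the two sides at ωB97M-V/def2-TZVP//B3LYP-D3(BJ)/def2-SVP in the gas phase: the exo sulfur at less-substituted end path, -44.4 kcal/mol, and the exo sulfur at more-substituted end path, -44.2 kcal/mol, and the endo sulfur at more-substituted end path, -43.8 kcal/mol, about the same; the endo sulfur at less-substituted end path, -42.2 kcal/mol.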